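Begin at the reactant end of the path, before any bond has started to change. What do you have in front of you? The step as drawn is `N#Cc1ccc(/[N:3]=[CH:2]/[O:6][c:5]2ccccc2)cc1>>N#Cc1ccc([N:3]([CH:2]=[O:6])[c:5]2ccccc2)cc1`. The step drawn here, read from left to right, is a Chapman rearrangement.

Take the left side atom by atom. The reactant is an imidate, and its reacting atoms form a chain: N3 is double-bonded to C2, C2 is single-bonded to O6, and O6 is single-bonded to C5. What sits on each of them? N3 carries a benzene ring with a cyano group para to N3. C2 carries one hydrogen and no carbon substituent. O6 has no substituent beyond its two neighbours, C2 and C5. C5 is a ring carbon of an unsubstituted phenyl group, so O6 links that phenyl group to C2.

Now look at the right side. The product is a formamide. N3 holds three groups: the ring with the cyano group, the phenyl group through C5, and the formyl group through C2. O6 is bonded to C2 alone, as a carbonyl oxygen, and C2 still carries its hydrogen.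

What has to change to get from the left side to the right? Start with the neighbours of C5. On the left, its partner outside the ring is O6; on the right, that partner is N3. So the C5-N3 bond forms and the C5-O6 bond breaks. Two further bonds stay in place and change their order: O6-C2 rises to a double bond, and C2-N3 drops to a single bond.

Count the neighbours and you can check this. N3 goes from two bonded neighbours to three: C2, its ring carbon and C5. O6 goes from two neighbours to one. C5 keeps its two ring neighbours throughout. The phenyl group has moved from O6 to N3 as a unit. And which parts stay out of it? The cyano group, the ring that bears it and the hydrogen on C2 keep all their bonds as drawn. Reactant and product are isomers: every atom on the left is found again on the right.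

A bond's progress is the share made of its change in Wiberg bond order from end to end of the path; the energies, electronic, in the gas phase, at B3LYP-D3(BJ)/def2-SVP, count from the minimum at the reactant end of the path. The step has a barrier of 45.0 kcal/mol and a reaction energy of -16.5 kcal/mol. At the saddle point C5-N3 measures 1.93 Å (bond order 0.45) and C5-O6 measures 1.82 Å (bond order 0.49). The 111 steps of its class, computed alike, have a median of 46% for how far the two forming and breaking bonds have come at the saddle point, and eight of ten lie between 45% and 47%; here it is 47% on the mean: this step lies at the upper edge of that span, within a point of its end. Up to a reaction energy of -18.7 kcal/mol, their median, these steps make up the more downhill half, with saddle points at a median of 46%; the other half at 46%: within a point of each other: in this class the two halves do not part; this step is of the less downhill half. Three classes computed alike, in the order of their median reaction energies, each with that median and with the median of how far the bonds have come at its saddle points: 258 steps of the kind a 1,3-dipolar cycloaddition of an azomethine ylide to an alkene: -43.0 kcal/mol, 27%; this step's own class, 111 steps: -18.7 kcal/mol, 46%; 294 steps of the kind a loss of carbon monoxide from a furan-2,3-dione to an alpha-oxoketene: +19.0 kcal/mol, 68%. On a next step of this step's class allow for one point to either side of the class's median: eight of ten or more of its steps lie within that.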